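A: The reactant is `O=[CH:5]/[CH:7]=[CH:3]\[CH:1]=O`. Two aldehyde groups sit at the two ends of a carbon-carbon double bond: the formyl carbon C5 is bonded to C7, the formyl carbon C1 is bonded to C3, and C7 and C3 share the double bond. Both formyl groups stand on the same side of it.

B: And the products?

A: `O=[CH:5][CH:1]=O` and `[CH:7]#[CH:3]`. The two formyl carbons are joined to each other, and the two alkene carbons are left as a separate molecule with a triple bond.

B: Then list the changes.

A: C1-C5 forms. C1-C3 breaks, and C5-C7 breaks. C3-C7 is drawn double in the reactant and triple in the product. The four reacting carbons C1, C5, C7 and C3 make a ring of four atoms at the saddle point.

B: Each formyl carbon keeps its oxygen and its hydrogen, and each alkene carbon keeps its hydrogen. The molecule as drawn treats both ends alike. Does the saddle point treat them alike? What are the distances?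

A: The calculation gives C1-C5 at 1.78 Å and C1-C3 at 2.19 Å and C5-C7 at 1.69 Å at the transition state.

B: Two breaking bonds, two different lengths. How does that show in the bond orders?

A: A word on terms: by bond order is meant the Wiberg bond order in the IAO basis, by charge the IAO charge, at B3LYP-D3(BJ)/def2-SVP on the data set's geometries. For the two breaking bonds the calculation finds that the bond order of C5-C7 at the transition state, 0.64, is larger than that of C1-C3, 0.23.

B: A bond order alone is a snapshot. What share of its change has each made?

A: On the two breaking bonds: C1-C3 stands at 78% of its change in bond order at the transition state, and C5-C7 stands at 38% of its change in bond order. The calculation's verdict is that C1-C3 is further along than C5-C7 at the transition state.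

B: And the new bond against C5-C7?

A: For the new bond, C1-C5 stands at 62% of its change in bond order at the transition state, and at the transition state, C5-C7 is less advanced than C1-C5.

B: What about the alkene bond that is drawn triple in the product?

A: The calculation gives a bond order of 2.20 for C3-C7 at the transition state.

B: Which side does the saddle point look like overall?

A: By the calculation, the three forming and breaking bonds have made 59% of their change in bond order on average, and the transition state is central.

B: Now the energies. What is the convention?

A: For the energies, what follows is electronic energy at B3LYP-D3/TZVP in the gas phase wherever nothing else is named, with each barrier counted from the reactant as the data set optimised it on its own. The energies are the RGD1 data set's own, at B3LYP-D3/TZVP; the set assigned the saddle point to this reaction with a trained classifier and reports no path followed from it at a DFT level; bond orders and charges are ours, at B3LYP-D3(BJ)/def2-SVP on the data set's geometries.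

B: How high is the barrier?

A: The calculation gives a barrier of 100.8 kcal/mol in electronic energy at B3LYP-D3/TZVP in the gas phase (above the reactant as the data set optimised it on its own).

B: How do the two sides compare?

A: The calculation gives a reaction energy of 47.0 kcal/mol in electronic energy at B3LYP-D3/TZVP in the gas phase (between the molecules of the two sides, each as the data set optimised it on its own).

B: And the way back, with the two products joining?

A: For that direction the calculation gives a 53.8 kcal/mol reverse barrier in electronic energy at B3LYP-D3/TZVP in the gas phase (above the separate products, each as the data set optimised it on its own).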